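I start from the structures. Two paths leave from the same two molecules, the sulfine `CCC/[C:1](C)=[S+:8]/[O-:4]` and the alkyne `FC[C:7]#[CH:5]`. The sulfine has C1 and O4 as its two ends, with S8 between them. The alkyne has two different ends as well. C7 bears the fluoromethyl group, and C5 bears a hydrogen. Each end of the sulfine must bond to one end of the alkyne, and a ring closes. There are two ways to pair them, and that is the whole fork.

I write the one pairing down: `CCC/[C:1](C)=[S+:8]/[O-:4].FC[C:7]#[CH:5]>>CCC[C@@:1]1(C)[S:8][O:4][C:7](CF)=[CH:5]1`. Here C1-C5 forms and O4-C7 forms. The substituted alkyne carbon ends up bonded to oxygen, and I call this the substituted carbon at oxygen path. The substituted carbon at oxygen path: this sulfine has two forms, and this step starts from the one with the larger group on carbon across from the oxygen; its barrier and reaction energy count from that form alone.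

Now the other pairing: `CCC/[C:1](C)=[S+:8]/[O-:4].FC[C:7]#[CH:5]>>CCC[C@@:1]1(C)[S:8][O:4][CH:5]=[C:7]1CF`. Here C1-C7 forms and O4-C5 forms. The substituted alkyne carbon ends up bonded to C1, and I call this the substituted carbon at carbon path. The substituted carbon at carbon path: this sulfine has two forms, and this step starts from the one with the larger group on carbon across from the oxygen; its barrier and reaction energy count from that form alone.

The two products share a good deal. Each ring holds C1, S8, O4, C5 and C7. In each, C1-S8 drops to a single bond. In each, the triple bond between C5 and C7 ends as a double bond. The paths differ in the pairing alone, and the fluoromethyl group lands on a different ring position.

Three things are open. How far have the new bonds come at each transition state? How high is each barrier? How do the two transition states differ in charge? I take them in that sequence.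

Bond orders are Wiberg bond orders in the IAO basis and charges are IAO charges, at B3LYP-D3(BJ)/def2-SVP. I look at the oxygen path now, where the reacting atoms form a ring of five atoms at the transition state. C1-C5 has covered 37% of the way to its product bond order at the transition state of the substituted carbon at oxygen path, and O4-C7 has covered 23% of the way to its product bond order.

Next I turn to the carbon path, which has a ring of five reacting atoms too. C1-C7 has covered 30% of the way to its product bond order at the transition state of the substituted carbon at carbon path, and O4-C5 has covered 32% of the way to its product bond order. O4-C5 and C1-C7 are about equally far along at the transition state of the substituted carbon at carbon path. I place both paths on the reaction coordinate next. The transition state is early in both paths.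

Now the heights, and I fix the terms for them. Unless something else is named, an energy here is an electronic energy at ωB97M-V/def2-TZVP on geometries from B3LYP-D3(BJ)/def2-SVP in the gas phase and a barrier is counted from the separated molecules. I set the two paths side by side from their starting points. Here going from the substituted carbon at carbon path to the substituted carbon at oxygen path lowers the barrier in electronic energy above the separated molecules at ωB97M-V/def2-TZVP//B3LYP-D3(BJ)/def2-SVP in the gas phase by 3.0 kcal/mol, from 24.1 kcal/mol to 21.1 kcal/mol. The substituted carbon at oxygen path is favoured over the substituted carbon at carbon path, of the paths computed.

I check the two products next. The reaction energy in electronic energy between the separate, relaxed molecules of the two sides at ωB97M-V/def2-TZVP//B3LYP-D3(BJ)/def2-SVP in the gas phase on the substituted carbon at carbon path, -51.0 kcal/mol, and that on the substituted carbon at oxygen path, -50.7 kcal/mol, are about the same.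

The geometries carry barriers of their own, and I put those beside the others. The barrier in electronic energy above the separated molecules at B3LYP-D3(BJ)/def2-SVP in the gas phase on the substituted carbon at carbon path, 14.4 kcal/mol, is higher than that on the substituted carbon at oxygen path, 11.4 kcal/mol.

That leaves the charges at the two saddle points. I begin at the carbon of the sulfine. The charge on C1 at the transition state of the substituted carbon at carbon path, -0.10 e, and that at the transition state of the substituted carbon at oxygen path, -0.08 e, are about the same.

I move to the alkyne carbons. One saddle point shows -0.25 e on C5 at the transition state of the substituted carbon at oxygen path and 0.04 e on C7. Its rival shows -0.11 e on C5 at the transition state of the substituted carbon at carbon path and -0.12 e on C7.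

I end at the oxygen. The charge on O4 at the transition state of the substituted carbon at oxygen path, -0.73 e, is more negative than that at the transition state of the substituted carbon at carbon path, -0.68 e.

Does the charge on O4 at the transition state go along with the barrier here?

In this pair the lower barrier in electronic energy above the separated molecules at ωB97M-V/def2-TZVP//B3LYP-D3(BJ)/def2-SVP in the gas phase goes with the more negative charge on O4 at the transition state.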